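Here is the reaction as drawn: `N1(CCCCC1)c1cc([n+](c(n1)N[C:6](=[O:7])[O:1][C:8](C)([CH3:9])C)[O-])NC(=O)NCCC#N>>[C:8](C)(=[CH2:9])C.[C:6](=[O:1])([OH:7])Nc1[n+]([O-])c(NC(NCCC#N)=O)cc(N2CCCCC2)n1`. Three bonds are made or broken: O7-H9 forms, C8-O1 breaks and C9-H9 breaks. This is a loss of isobutene from a tert-butyl carbamate. What sits around these atoms? C8 carries two methyl groups, the methyl carbon C9 and O1, and H9 is one of the hydrogens on C9. O1 links C8 to C6, and C6 also carries O7 and a nitrogen joined to the ring. Compare the two sides and you see C6-O7 drop to a single bond, while O1-C6 and C8-C9 each rise to a double bond. So you have three questions to keep in mind. How long is C8-O1 at the saddle? Where does H9 sit there, between C9 and O7? And how large is the barrier?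

Take the two bonds that must break. In the calculation you find a C8-O1 length of 1.47 Å in the path's first minimum and C9-H9 measuring 1.09 Å at the path's reactant end. Now look at the saddle point, which has 1.40 Å for O7-H9 and 2.21 Å for C8-O1 and 1.26 Å for C9-H9 in the transition state. For the new bond, compare O7-H9 measuring 0.98 Å at the product end of the path.

What do these lengths mean as bonding? Note that bond orders are Wiberg's, taken from GFN2-xTB. The three bonds you began with show a C8-O1 bond order of 0.19 at the saddle point, a C9-H9 bond order of 0.54 and an O7-H9 bond order of 0.28. What about C6-O7, O1-C6 and C8-C9? The same structure has a C6-O7 bond order of 1.39, an O1-C6 bond order of 1.46 and a C8-C9 bond order of 1.37.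

Now for the energies. Behind energies and geometries stands OrbMol v2, which is a neural network potential. The potential imitates ωB97M-V/def2-TZVPD. Each electronic energy holds a correction from a small network trained on like steps at the potential's target DFT level. For everything below, counting starts at the starting minimum, in gas-phase free energy (298 K, 1 atm, low modes after Grimme). This step has a barrier that comes to 36.6 kcal/mol. And how do the two sides compare? The computation shows a 9.2 kcal/mol reaction energy, between the path's two minima, with the products still together as one complex. The path began from one initial conformer. The correction enters the electronic energy only, and the thermal terms are the potential's own.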